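In `CC(C)(C)C[S:6][O:5][CH2:3][C:8]#[C:7]C(F)(F)F>>CC(C)(C)C[S@@:6](=[O:5])[C:7](C(F)(F)F)=[C:8]=[CH2:3]`, C7-S6 forms. In the same step, C3-O5 breaks. The step drawn here, read from left to right, is a [2,3]-sigmatropic rearrangement of a propargylic sulfenate to an allenyl sulfoxide. The reactant is an open chain with no ring. At one end stands a neopentyl group, a methylene carbon carrying a tert-butyl group, and that methylene carbon is attached to S6. S6 is divalent, with single bonds to this carbon and to O5. O5 links S6 to C3, a second methylene carbon, and C3 is attached to C8. C8 and C7 are the two carbons of an internal alkyne, joined by a triple bond. C7 carries the trifluoromethyl group, and neither alkyne carbon bears hydrogen. The neopentyl group and the trifluoromethyl group lie outside the reacting atoms, and their bonds are drawn alike on both sides of the arrow. The reacting atoms are S6, O5, C3, C8 and C7, connected in that sequence. The new bond C7-S6 joins the two ends of this sequence, and at the saddle point the reacting atoms form a ring of five atoms. Three further bonds change order as drawn: O5-S6 rises to a double bond, C8-C3 rises to a double bond, and C7-C8 drops from a triple to a double bond. The product has an allene unit over C7, C8 and C3, with C3 as a methylene end and C7 bearing the trifluoromethyl group and S6. O5 is now terminal, bonded to S6 alone, and S6 is drawn with a defined configuration. B3LYP-D3(BJ)/def2-SVP, gas phase, for energies, geometries and harmonic frequencies alike; in this class one molecule passes through the saddle point, and both barriers count from the reactant at its lowest located minimum. Zero-point energy is what a molecule's vibrations keep at absolute zero; a barrier takes in its change from starting point to saddle point. This reaction's barrier: 19.0 kcal/mol in electronic energy, 17.5 kcal/mol with zero-point energy; the correction is -1.5 kcal/mol. Over 66 counted reactions of the class: a median of -1.5 kcal/mol, -1.8 kcal/mol to -1.3 kcal/mol for four in five. Among these reactions a correction of -1.5 kcal/mol brought the electronic barrier to the one with zero-point energy, within a margin of 0.3 kcal/mol, in at least four cases in five. 19.0 kcal/mol less 1.5 kcal/mol leaves 17.5 kcal/mol; computed: 17.5 kcal/mol; the gap, 0.0 kcal/mol, lies inside the margin.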